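How do I follow this step from the two starting molecules to the ring, with nothing but the structures in front of me?

Good question, so let us take it slowly. Here is the whole change: `CC(=O)/[CH:5]=[N+:2](\C)[CH2-:8].N#CC[CH:4]=[CH2:7]>>CC(=O)[C@H:5]1[N:2](C)[CH2:8][CH2:7][C@@H:4]1CC#N`. Start with the bonds that have to be made and broken. Two bonds form, C5-C4 and C8-C7, and no bond breaks as drawn. C4-C7, the double bond of the alkene, drops to a single bond, and so does the C5-N2 double bond.

Now see where those atoms sit. In `CC(=O)/[CH:5]=[N+:2](\C)[CH2-:8]`, N2 stands between C5 and C8. C5 carries the acetyl group, N2 carries the methyl group and the formal positive charge, and C8 is a methylene end with the formal negative charge. In `N#CC[CH:4]=[CH2:7]`, C7 is the methylene end of the double bond, and C4 is its other carbon, which carries the chain ending in the cyano group. So the two outer atoms around N2 each take one carbon of the alkene: C5 goes to C4, and C8 goes to C7.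

The drawn product `CC(=O)[C@@H:5]1[C@@H:4](CC#N)[CH2:7][CH2:8][N:2]1C` holds a five-membered ring. Going round it you meet C5, N2, C8, C7 and C4. The acetyl group stays on C5, the methyl group on N2, and the chain with the cyano group on C4.

As drawn, from left to right, this step is a 1,3-dipolar cycloaddition of an azomethine ylide to an alkene.

The transition state in the calculation has the exo shape, with the acetyl carbonyl group s-cis to the C5-N2 double bond.

That leaves what the structures alone cannot tell you. How high is the climb from the complex of the two partners? Where on the path does the transition state lie? How many stages does the path have? And how do the two new bonds stand at the top, and at a point beyond it?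

For the walk along the path, what follows is electronic energy at B3LYP-D3(BJ)/def2-SVP in the gas phase wherever nothing else is named, with each barrier counted from the complex of the two partners. One more convention: the bond orders are of Wiberg's kind, in the IAO basis and the charges are IAO charges.

Take the position of the top. The transition state comes at 44% of the stretch of the path in which the bonds change. There are two distances to look at there, the gap between C5 and C4 and the gap between C8 and C7. At 44% of the stretch of the path in which the bonds change the electronic energy at B3LYP-D3(BJ)/def2-SVP in the gas phase is 6.0 kcal/mol above the complex of the two partners, with C5-C4 at 2.52 Å (bond order 0.23), C8-C7 at 2.23 Å (0.35). The climb comes out as a barrier in electronic energy above the complex of the two partners at B3LYP-D3(BJ)/def2-SVP in the gas phase that comes to 6.0 kcal/mol. Beside it stands a barrier in electronic energy above the complex of the two partners at ωB97M-V/def2-TZVP//B3LYP-D3(BJ)/def2-SVP in the gas phase that comes to 8.7 kcal/mol. Judged by how far the bond changes have come, the transition state is early. As for the stages, the path has a single stage.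

Now move on past the top and look at the same two carbon pairs again. At 76% of the stretch of the path in which the bonds change the electronic energy at B3LYP-D3(BJ)/def2-SVP in the gas phase is 12.2 kcal/mol below the complex of the two partners, with C5-C4 at 2.17 Å (bond order 0.60), C8-C7 at 1.70 Å (0.88). At 76% of that stretch the path is not yet at its end: the energy there lies 25.9 kcal/mol above the minimum at the product end of the path. The step has a -38.1 kcal/mol reaction energy in electronic energy between the minima at the two ends of the path at B3LYP-D3(BJ)/def2-SVP in the gas phase. On the same geometries the more reliable ωB97M-V/def2-TZVP puts this step's reaction energy about 7 kcal/mol lower than B3LYP-D3(BJ)/def2-SVP does, which would make it about -45 kcal/mol.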